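A cyano group one carbon away from the azide, a methyl ester on one alkyne carbon and an ethyl group on the other: that is what stands around the reacting atoms in `N#CC[N:4]=[N+:6]=[N-:9].CC[C:8]#[C:2]C(=O)OC>>CC[c:8]1[n:9][n:6][n:4](CC#N)[c:2]1C(=O)OC`. As drawn, from left to right, this step is a 1,3-dipolar cycloaddition of an azide to an alkyne.

In the azide, the three nitrogens form a chain. N4 is the inner end of that chain and carries a methylene carbon, and that methylene carries the cyano group. N6 is the middle nitrogen, with a formal positive charge, bonded only to N4 and N9. N9 is the outer end, with a formal negative charge, and bears no other atom. The alkyne has a different group at each end and no hydrogen on either. C2 is bonded directly to the carbonyl carbon of the ester group. C8 is bonded to the methylene carbon of the ethyl group.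

Two bonds form, N4-C2 and N9-C8: they join the ester end of the alkyne to the substituted nitrogen and the ethyl end to the outer nitrogen. C2-C8 is drawn as a triple bond in the alkyne and as a ring bond in the product. N4-N6 and N6-N9 are each drawn as a double bond in the azide and as a ring bond in the product. No bond of the cyano group, the ester group or the ethyl group changes. The product is a single molecule with a new five-membered ring of three nitrogens and two carbons, and it carries no formal charges. In it N4 bears the cyanomethyl group, C2 the ester group and C8 the ethyl group, while N6 and N9 bear no substituent.

On geometries from B3LYP-D3(BJ)/def2-SVP throughout: electronic energies in the gas phase, with barriers from the separated molecules. From B3LYP/def2-SVP to B3LYP-D3(BJ)/def2-SVP this step's barrier goes from 19.1 kcal/mol to 10.9 kcal/mol: by -8.2 kcal/mol. Its class, 131 steps computed alike, has a median of -6.6 kcal/mol for that change, with eight of ten from -8.0 kcal/mol to -5.2 kcal/mol: this step lies under the lower end of that span. The barrier at B3LYP/def2-SVP with the class's median added came within 1.4 kcal/mol of the barrier at B3LYP-D3(BJ)/def2-SVP in eight of ten or more of these steps: allow for as much on a next step of the class. This step's own sum, 12.5 kcal/mol, misses its barrier at B3LYP-D3(BJ)/def2-SVP by 1.6 kcal/mol: more than the allowance; without the median added the miss is 8.2 kcal/mol; this step is itself among the 131 steps counted.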